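`COC/[CH:5]=[CH:8]\[CH:3]=[CH:7]/[CH:1]=[C:6]=O`

In the reactant, C5 carries a methoxymethyl group and one hydrogen, and C6 carries the ketene oxygen. C5 and C6 are the two ends of a run of six carbons joined by alternating double bonds; C8, C3, C7 and C1 lie between them, and each of these four bears one hydrogen. The labelled reaction is `COC/[CH:5]=[CH:8]\[CH:3]=[CH:7]/[CH:1]=[C:6]=O>>COC[C@H:5]1[CH:8]=[CH:3][CH:7]=[CH:1][C:6]1=O`. As drawn, from left to right, this step is a six-electron ring closure of a dienylketene to a cyclohexa-2,4-dienone.

Setting the two sides against each other gives the bond changes. C6-C5 is the one new bond, and it closes the ring. The product holds a six-membered ring. C1-C7 rises to a double bond, and so does C3-C8. C6-C1 drops to a single bond, as do C7-C3 and C8-C5. The carbon-oxygen double bond stands on both sides, and each labelled carbon keeps the hydrogens it has in the reactant. The methoxymethyl group stays untouched in the drawing. In the product, C5 has four different neighbours, namely hydrogen, the methoxymethyl group, C6 and C8, and the drawn structure fixes its configuration. The carbonyl carbon C6 now stands next to C1, one end of the ring's diene.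

These structures leave several matters open. How high is the barrier? Where on the path does the transition state lie? Does the path pass through an intermediate, or does it run as a single stretch? Does the ring lie below the open chain in energy, and by how much?

For the numbers that follow, the level is B3LYP-D3(BJ)/def2-SVP in the gas phase and the energies are given in electronic energy, unless something else is named; a barrier is counted from the minimum at the reactant end of the path. The charges are IAO charges and the bond orders are of Wiberg's kind, in the IAO basis. C6-C5 is the one bond absent from the reactant. Its length and bond order serve as the gauge along the path.

The overall shape comes at once: the path runs in one stage. The summit of the energy profile is the next place to look at, and with it the gap between the two atoms that close the ring. The transition state lies at 40% of the stretch of the path in which the bonds change. 40% into the stretch of the path in which the bonds change, the electronic energy at B3LYP-D3(BJ)/def2-SVP in the gas phase stands at 10.4 kcal/mol above the minimum at the reactant end of the path; C6-C5 is 2.22 Å long (bond order 0.28). The climb comes out as a barrier in electronic energy above the minimum at the reactant end of the path at B3LYP-D3(BJ)/def2-SVP in the gas phase that comes to 10.4 kcal/mol. Beside it stands a barrier in electronic energy above the minimum at the reactant end of the path at ωB97M-V/def2-TZVP//B3LYP-D3(BJ)/def2-SVP in the gas phase that comes to 14.6 kcal/mol. Judged by how far the bond changes have come, the transition state is early.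

The next thing to look at is the progress of the new ring bond. C6-C5 is half changed at 54% of the stretch of the path in which the bonds change. The descent offers one further point to inspect, with the same bond in view. 72% into the stretch of the path in which the bonds change, the electronic energy at B3LYP-D3(BJ)/def2-SVP in the gas phase stands at 2.4 kcal/mol below the minimum at the reactant end of the path; C6-C5 is 1.89 Å long (bond order 0.71). The point at 72% of that stretch is not the path's end: its energy stands 26.9 kcal/mol above the minimum at the product end of the path. The calculation gives a reaction energy of -29.3 kcal/mol in electronic energy between the minima at the two ends of the path at B3LYP-D3(BJ)/def2-SVP in the gas phase.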